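`[RhH2+:4]<-1<-2(<-[OH:1]C)(<-[CH:7](C/C=C\C/C=C\CCOS(O)(=[O:8])=O)=[CH2:6]1)<-[P:5](C)(C)CC[P:3]2(C)C`

Next to Rh4 sit P3, P5, the oxygen that carries H1, hydride H4, a further hydride and the alkene carbons C7 and C6, while the long chain on C7 ends in a sulfate group. The step in view is this one: `[RhH2+:4]<-1<-2(<-[OH:1]C)(<-[CH:7](C/C=C\C/C=C\CCOS(O)(=[O:8])=O)=[CH2:6]1)<-[P:5](C)(C)CC[P:3]2(C)C>>[RhH+:4]<-1(<-[P:5](C)(CC[P:3]1(C)C)C)([C@H:7](C/C=C\C/C=C\CCOS(O)(=O)=[O:8])[CH3:6])<-[OH:1]C`. Arrows in the drawing mark ligand atoms that lend electrons to the metal, and neighbouring carbons with arrows are held side-on as one unit. A neural network potential named OrbMol v2 provided both energies and geometries. In the starting complex Rh4 carries bis(dimethylphosphino)ethane and methanol. The whole bears one positive charge, and the counterion was left out. One arrangement of the ligands was computed. What happens here is a hydride shift from a cationic rhodium dihydride to the end carbon of a bound alkene. C6-H4 forms while Rh4-H4 and Rh4-C6 turn into an agostic contact. In the end form C7 holds Rh4 and the chain, and C6 is a methyl group. The alkene starts lined up with the bond from Rh4 to H4, so no turn is in the barrier.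

A blind forecast was made beforehand from a note on the starting form, the drawing and the kind of step, with no number in view. The forecaster judged the metal a cationic, electron-poor centre, held by a compact, strongly donating chelate, with the weakly held methanol staying on to support the unsaturated alkyl product. Alignment of the alkene with the metal-hydrogen bond left little reorganisation to pay, and the nondirectional orbital of hydrogen, able to bond to metal and carbon at once, made the migration seem much easier than an alkyl shift. Moving H4 to the terminal C6 left the metal on C7 as a secondary alkyl, which the forecaster counted as a small cost, as C6 gave up its bond to the metal and the chain pressed only slightly against the small methyl groups of the diphosphine. The other hydride was thought to weaken whatever lay opposite it, which might help. The remote sulfate chain might fold toward the cation in the gas phase, but such a contact was expected to persist through the step and shift the barrier only slightly. The forecast therefore settled on a low barrier and an early to middling saddle point with nascent agostic character, the bond from Rh4 to H4 stretched yet largely intact.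

OrbMol v2 approximates ωB97M-V/def2-TZVPD; a small network trained at this level on like steps corrected the electronic energies. The energies of the step come first. Gas-phase electronic energy is meant, counted from the starting form. The step demands a climb of 4.1 kcal/mol to the saddle point. The path began from a single starting conformer. The guess for the barrier, 7.0 kcal/mol, lay 2.9 kcal/mol too high. The end minus the start comes to -0.8 kcal/mol, and the two count as level. Electronic energies include no zero-point energy, while a hydrogen moves in this step.

The geometries follow. Rh4-H4 is 1.58 Å in the first minimum, 1.63 Å in the transition state and 1.85 Å in the second minimum. The guess for Rh4-H4 at the saddle, 1.70 Å, lay 0.07 Å too long. No length is given for C6-H4 at the saddle point, where the method is less sure. C6-H4 is 1.19 Å in the second minimum. The drawing leaves it out, but at the end H4 and C6 are still held by Rh4, an agostic contact. Rh4-C6 is 2.26 Å in the first minimum, 2.24 Å in the transition state and 2.32 Å in the second minimum. In the first minimum C7-C6 is 1.37 Å, at the transition state 1.42 Å, in the second minimum 1.50 Å. Rh4-C7 goes from 2.15 Å at the transition state to 2.07 Å in the second minimum. For the chelate, Rh4-P3 passes from 2.36 Å through 2.31 Å at the transition state to 2.23 Å, and Rh4-P5 moves from 2.25 Å through 2.30 Å at the saddle point to 2.35 Å. H1 sits on the methanol and O8 on the sulfate at the far end of the chain. H1···O8 is 1.8 Å at all three points.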